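The reactant in `c1cc([C@H:1]([O:8][CH:4]=[CH2:2])[CH:7]=[CH2:6])co1>>c1cc(/[CH:1]=[CH:7]/[CH2:6][CH2:2][CH:4]=[O:8])co1` has at C1 a stereocentre that carries one hydrogen, a furan ring, the ether oxygen O8 and the alkene carbon C7. The furan ring has five atoms, four carbons and one oxygen, and it is bonded to C1 through a ring carbon that does not touch the ring oxygen. O8 bears a second carbon, C4, the inner end of a vinyl group whose outer end is the methylene carbon C2. C7 is likewise the inner end of a vinyl group, with the methylene carbon C6 at its outer end. The reactant is thus an allyl vinyl ether: the atoms C2, C4, O8, C1, C7 and C6 make an open chain with a double bond at each end and O8-C1 at its centre. In the product, C2 and C6 are bonded to each other and O8 is no longer bonded to C1. O8 is now the oxygen of an aldehyde at C4, and C4 is joined through the methylene carbons C2 and C6 to C7, which is double bonded to C1. Reactant and product are therefore isomers. All five bonds of the chain change, and a sixth, new bond joins the two ends of the chain. At the transition state the reacting atoms form a ring of six atoms, a chair. Each number in a solvent rests on single points at the gas-phase geometries, in electronic energy at B3LYP-D3(BJ)/def2-SVP, and is set against the gas phase; the barrier is counted from the minimum at the reactant end of the path; up to 0.5 kcal/mol counts as about the same. For this rearrangement the calculation finds a barrier of 21.0 kcal/mol in the gas phase. Acetonitrile lowers the barrier by 1.5 kcal/mol in the conductor-like model and lowers it by 1.5 kcal/mol in SMD. Toluene lowers the barrier by 0.8 kcal/mol in the conductor-like model and lowers it by 1.1 kcal/mol in SMD. The stereocentre at C1 is gone in the product, where C1 is an alkene carbon with the furan ring and one hydrogen on it. Of the two solvents in the conductor-like model, acetonitrile gives the lower barrier, by 0.7 kcal/mol. As the product is drawn, the furan ring and C6 stand trans across C1-C7. By charge is meant the IAO charge. The labelled atoms are the six chain atoms as drawn, the carbons C1, C2, C4, C6 and C7 and the oxygen O8: C2-C6 forms, O8-C1 breaks, C4-O8 rises to a double bond, C1-C7 rises to a double bond, C2-C4 drops to a single bond and C7-C6 drops to a single bond. At the transition state the labelled atoms bear about as much charge, signs aside, as at the reactant end of the path. In every 100 steps computed alike whose labelled atoms bear about as much charge, signs aside, at the transition state, acetonitrile in the conductor-like model lowers the barrier in 51, raises it in 16 and leaves it about the same in 33: this step belongs to the 51 with the lower barrier; in SMD acetonitrile lowers this step's barrier.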